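Here is the step I have to read: `O=C/[C:3](=[CH:1]\CCCC[CH:9]=[CH2:8])[CH:4]=[CH2:2]>>O=C[C:3]1=[CH:4][CH2:2][CH2:8][C@H:9]2CCCC[C@H:1]21`. I begin with the groups. C3 carries the aldehyde group. C1 carries a chain of four methylene carbons, and that chain joins it to C9. C2 and C8 are methylene ends. As drawn, from left to right, this step is an intramolecular Diels-Alder reaction.

I commit to the bonds now. C1-C9 forms. C2-C8 forms. C1-C3 drops to a single bond. C4-C2 drops to a single bond. C9-C8 drops to a single bond. C3-C4 rises to a double bond. The shape at the saddle point is cis.

How high is the climb? The forecaster reasoned that the aldehyde group on an internal diene carbon would withdraw electron density from the diene and ease the barrier only slightly. The forecaster assumed an alkene partner with no activating group, and it judged that the tether would reach the far diene end easily. It expected a barrier somewhat under that of a plain diene with a plain alkene. For the overall energy, the forecaster reasoned that trading two pi bonds for two sigma bonds should release energy. It expected conjugation of the new double bond with the aldehyde to recover some stabilization. It judged that the fused rings would cost little, and it expected a downhill step.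

Now I need a number. Energies are given in electronic energy at ωB97M-V/def2-TZVP//B3LYP-D3(BJ)/def2-SVP in the gas phase and a barrier is counted from the reactant at its lowest located minimum, unless something else is named. The calculation arrives at a barrier of 25.8 kcal/mol at ωB97M-V/def2-TZVP//B3LYP-D3(BJ)/def2-SVP in the gas phase, in electronic energy, above the reactant at its lowest located minimum. The blind forecast of 25.0 kcal/mol for the barrier in electronic energy above the reactant at its lowest located minimum at ωB97M-V/def2-TZVP//B3LYP-D3(BJ)/def2-SVP in the gas phase was 0.8 kcal/mol too low, which counts as a hit.

Where does the count start? The path has a minimum of its own at the reactant end. From that zero I read a barrier of 24.2 kcal/mol at ωB97M-V/def2-TZVP//B3LYP-D3(BJ)/def2-SVP in the gas phase, in electronic energy, above the minimum at the reactant end of the path.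

Next I change the level and keep the structures. Keeping the structures of the saddle point and of the minima on both sides as B3LYP-D3(BJ)/def2-SVP gave them, the barrier in electronic energy above the reactant at its lowest located minimum in the gas phase is 20.6 kcal/mol at B3LYP-D3(BJ)/def2-SVP, 25.3 kcal/mol at M06-2X/def2-TZVP, 18.5 kcal/mol at PBE0-D3(BJ)/def2-SVP, 26.9 kcal/mol at ωB97X-D/def2-TZVP and 25.8 kcal/mol at ωB97M-V/def2-TZVP. I take the shifts one at a time. First, going from B3LYP-D3(BJ)/def2-SVP to PBE0-D3(BJ)/def2-SVP//B3LYP-D3(BJ)/def2-SVP, in electronic energy in the gas phase, lowers the barrier, counted from the reactant at its lowest located minimum, by 2.1 kcal/mol. Next, going from B3LYP-D3(BJ)/def2-SVP to M06-2X/def2-TZVP//B3LYP-D3(BJ)/def2-SVP, in electronic energy in the gas phase, raises the barrier, counted from the reactant at its lowest located minimum, by 4.7 kcal/mol. Then, going from B3LYP-D3(BJ)/def2-SVP to ωB97X-D/def2-TZVP//B3LYP-D3(BJ)/def2-SVP, in electronic energy in the gas phase, raises the barrier, counted from the reactant at its lowest located minimum, by 6.3 kcal/mol.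

I add the solvent models last, one pair at a time. Going from the gas phase to a conductor-like polarizable continuum model of toluene at B3LYP-D3(BJ)/def2-SVP, in electronic energy, moves the barrier, counted from the reactant at its lowest located minimum, by 0.2 kcal/mol: the two values count as about the same. Going from the gas phase to the SMD (solvation model based on density) continuum model of toluene at B3LYP-D3(BJ)/def2-SVP, in electronic energy, moves the barrier, counted from the reactant at its lowest located minimum, by 0.6 kcal/mol: the two values count as about the same. Going from the gas phase to a conductor-like polarizable continuum model of acetonitrile at B3LYP-D3(BJ)/def2-SVP, in electronic energy, moves the barrier, counted from the reactant at its lowest located minimum, by 0.4 kcal/mol: the two values count as about the same. Going from the gas phase to the SMD (solvation model based on density) continuum model of acetonitrile at B3LYP-D3(BJ)/def2-SVP, in electronic energy, moves the barrier, counted from the reactant at its lowest located minimum, by 0.6 kcal/mol: the two values count as about the same.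

Where does the step lead? I find a -43.8 kcal/mol reaction energy at B3LYP-D3(BJ)/def2-SVP in the gas phase, in electronic energy, between the minima at the two ends of the path. I find a -47.1 kcal/mol reaction energy at ωB97M-V/def2-TZVP//B3LYP-D3(BJ)/def2-SVP in the gas phase, in electronic energy, between the minima at the two ends of the path. I find a -47.8 kcal/mol reaction energy at ωB97M-V/def2-TZVP//B3LYP-D3(BJ)/def2-SVP in the gas phase, in electronic energy, between the reactant and the product, each at its lowest located minimum. The blind forecast of -39.0 kcal/mol for the reaction energy in electronic energy between the reactant and the product, each at its lowest located minimum at ωB97M-V/def2-TZVP//B3LYP-D3(BJ)/def2-SVP in the gas phase was 8.8 kcal/mol too high.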